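`CC[C@H:7](C[CH:8]=[O:9])[OH:5]`

What does the barrier of this step come to in the two kinds of calculation, does it go with steps of its class, and what do I allow for on a next step of that class?

Start with the drawing, which has a hydroxyl group and an ethyl group on C7, an aldehyde group at C8, and a methylene group between C7 and C8: `CC[C@H:7](C[CH:8]=[O:9])[OH:5]>>CC[C:7](C[CH2:8][OH:9])=[O:5]`.

The steps classed with this one are steps that start from one molecule, taken from two public data sets and computed anew; they share one pattern of bonds with it: a carbon-hydrogen bond forms, a hydrogen-oxygen bond forms, a carbon-hydrogen bond breaks, a hydrogen-oxygen bond breaks, a carbon-oxygen single bond becomes a double bond and a carbon-oxygen double bond becomes a single bond.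

Membership goes by the changing bonds and by which of them share an atom, not by what else the molecule bears; the largest member has 10 non-hydrogen atoms.

The reactant is a hydroxy aldehyde. C7 is a stereocentre and carries H7 beside O5, and O5 carries H5. C8 bears its own hydrogen and is doubly bonded to O9. Two hydrogens shift within this one molecule. H7 passes from C7 to C8, so C7-H7 breaks and C8-H7 forms. H5 passes from O5 to O9, so O5-H5 breaks and O9-H5 forms. Meanwhile C7-O5 rises to a double bond and C8-O9 drops to a single bond. At the saddle point the reacting atoms C7, H7, C8, O9, H5 and O5 form a ring of six atoms. The product is a hydroxy ketone: C7 is now a carbonyl carbon and no longer a stereocentre, and C8 is a methylene carbon bearing the new hydroxyl group of O9 and the former H5.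

The geometries come from B3LYP-D3(BJ)/def2-SVP; the barriers, electronic energies in the gas phase, count from the minimum at the reactant end of the path.

This step's barrier is 52.9 kcal/mol at B3LYP/def2-SVP and 52.6 kcal/mol at B3LYP-D3(BJ)/def2-SVP: it moves by -0.3 kcal/mol.

Eight of ten of the 80 steps of its class computed alike show a move between -1.2 kcal/mol and +0.1 kcal/mol, with a median of -0.5 kcal/mol: this step lies inside that span.

The class's median move is small, -0.5 kcal/mol, so it is the allowance that counts; for a next step computed alike expect the barrier at B3LYP-D3(BJ)/def2-SVP within 0.7 kcal/mol of its barrier at B3LYP/def2-SVP plus the class's median: it held in eight of ten or more of these steps.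

With nothing added this step's barriers at B3LYP/def2-SVP and at B3LYP-D3(BJ)/def2-SVP lie 0.3 kcal/mol apart; once the median is added the distance is 0.2 kcal/mol (the sum: 52.4 kcal/mol): within the allowance.

This step belongs to the 80 steps counted.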